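Which bonds have to be made and broken in `C1CC1[N+:7]([CH-:2][CH:9]=[CH2:4])=[CH2:1]>>C1CC1[N:7]1[CH:2]=[CH:9][CH2:4][CH2:1]1`, and what does each labelled atom carry going in and coming out?

The step drawn here, read from left to right, is a 1,5-electrocyclisation of a C-vinyl azomethine ylide.

Start with the bonds. The one bond made is C1-C4, between the two methylene ends of the chain. No bond is broken outright. Three bonds change in the drawing instead: N7-C1 drops to a single bond, C9-C4 drops to a single bond, and C2-C9 rises to a double bond.

Now read the reactant outward from its nitrogen. N7 bears a formal positive charge and three substituents: a cyclopropyl group, the methylene carbon C1 through a double bond, and C2 through a single bond. C2 bears one hydrogen and a formal negative charge. The two formal charges stand on neighbouring atoms, and the molecule as a whole is neutral. C2 is joined by a single bond to C9, a carbon with one hydrogen, and C9 carries a double bond to C4, the terminal methylene carbon. So the five atoms C1, N7, C2, C9 and C4 form an open chain, with C1 and C4 at its two ends, each bearing two hydrogens. The carbons of that chain carry hydrogen alone, and the cyclopropyl group on N7 is the one substituent. The three-membered ring of that group stands on both sides of the arrow with its bonds unchanged.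

The product holds a new five-membered ring of N7, C2, C9, C4 and C1, closed by C1-C4. Its one double bond lies in that ring, between C2 and C9, and C1 and C4 are now ring methylene groups. N7 is a neutral nitrogen bearing the cyclopropyl group and two ring carbons.

Counted from the reactant at its lowest located minimum: electronic energies, gas phase, geometries from B3LYP-D3(BJ)/def2-SVP throughout. From M06-2X/def2-TZVP to ωB97M-V/def2-TZVP this step's barrier goes from 10.8 kcal/mol to 9.3 kcal/mol: by -1.5 kcal/mol. For that change the class's median is -1.6 kcal/mol over 93 steps computed alike; eight of ten lie between -2.4 kcal/mol and -1.4 kcal/mol; this step lies inside that span. Add the class's median to a barrier at M06-2X/def2-TZVP: in eight of ten or more of these steps the sum lay within 0.8 kcal/mol of the barrier at ωB97M-V/def2-TZVP; on a next step of the class allow for as much. This step's own sum, 9.2 kcal/mol, misses its barrier at ωB97M-V/def2-TZVP by 0.1 kcal/mol: within the allowance; with nothing added the two barriers lie 1.5 kcal/mol apart; this step is one of the 93 steps counted.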